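Bonds to make and break in `CC(C)(C)C=[C:7]=[O:2].O=[C:8]=[CH:9]Cl>>CC(C)(C)/C=[C:7]1\[O:2][C:8](=O)[C@H:9]1Cl`: C9-C7 and C8-O2 form, and nothing on either side comes away as a separate fragment. The step drawn here, read from left to right, is a [2+2] cycloaddition of two ketenes to a 4-alkylidene beta-lactone (the diketene type).

Left of the arrow stand the two partners. One is tert-butylketene: C7 is its central ketene carbon, double-bonded to O2 and to a carbon that carries one hydrogen and the tert-butyl group. The other is chloroketene: C8 is its central ketene carbon, double-bonded to an unlabelled oxygen and to C9, and C9 bears one hydrogen and the chlorine. Right of the arrow stands a single molecule that contains every atom of both partners. It holds a four-membered ring. The ring runs C7, O2, C8, C9 and back to C7. C7-O2 drops to a single bond, and C9-C8 drops to a single bond. O2 is now the ring oxygen of the lactone, and C8 is its carbonyl carbon. C7 carries the exocyclic double bond to the carbon with the tert-butyl group, and that double bond is drawn with a defined geometry. C9 is a ring carbon bearing hydrogen and chlorine, drawn with a defined configuration.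

The comparison is of electronic energies in the gas phase; both levels are run on one set of geometries, from B3LYP-D3(BJ)/def2-SVP; by reaction energy is meant the difference between the separate, relaxed molecules of the two sides. From B3LYP-D3(BJ)/def2-SVP to B3LYP-D3(BJ)/def2-TZVP this step's reaction energy goes from -32.7 kcal/mol to -26.5 kcal/mol; the shift is +6.2 kcal/mol. For this class (134 counted steps), the shift has a median of +6.4 kcal/mol, eight of ten from +5.9 kcal/mol to +7.2 kcal/mol; this step, not one of those counted, lies inside that span. As to a further step of the class, the class's rule gives that step's reaction energy at B3LYP-D3(BJ)/def2-TZVP as the one at B3LYP-D3(BJ)/def2-SVP plus 6.4 kcal/mol, allowing 0.8 kcal/mol, as far as that span reaches from the median; it is the shift's spread that the margin measures: how near either level comes to the true value is another matter. Applied to this step, the rule turns -32.7 kcal/mol into -26.3 kcal/mol (plus 6.4 kcal/mol), against -26.5 kcal/mol at B3LYP-D3(BJ)/def2-TZVP, a gap of 0.2 kcal/mol, inside the margin. For steps of this kind the more reliable ωB97M-V/def2-TZVP puts the reaction energy about 7 kcal/mol lower than B3LYP-D3(BJ)/def2-TZVP does, which would make it about -34 kcal/mol for this step.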